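`N#C[C:3]#[N+:9][O-:5].C[C:2](C)=[CH:1]C#N`

Start with what is drawn. The dipole `N#C[C:3]#[N+:9][O-:5]` is the same in both reactions, with a cyano group on its carbon, C3. The alkene carries two methyl groups on C2 and one hydrogen on C1. C1 also holds the group that changes: a cyano group in `C[C:2](C)=[CH:1]C#N`, a formyl group in `C[C:2](C)=[CH:1]C=O`. In both reactions C3-C2 forms and O5-C1 forms, as in `N#C[C:3]#[N+:9][O-:5].C[C:2](C)=[CH:1]C#N>>C[C:2]1(C)[C:3](C#N)=[N:9][O:5][C@H:1]1C#N`. The product of each reaction holds a five-membered ring. The changed group sits directly on C1, an atom that gains a new bond.

From the structures one would expect the two methyl groups on C2 to act alike in both members. The forecaster reasoned that the comparison would come down to the group on C1 as O5-C1 developed. It reasoned that a formyl group would be the better pi-acceptor of the two and would settle the charge building on C1 better than a cyano group. The forecaster pictured the s-cis formyl group staying conjugated with the alkene throughout the approach. The forecaster expected the linear cyano group to give less delocalization at C1. The forecaster concluded that the formyl member would have the lower barrier, and it also guessed a figure for the gap.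

Barriers are counted from the separated molecules; unless something else is named they are given in electronic energy, in the gas phase, at ωB97M-V/def2-TZVP//B3LYP-D3(BJ)/def2-SVP. The blind forecast that the formyl member would have the lower barrier holds: the barrier in electronic energy above the separated molecules at ωB97M-V/def2-TZVP//B3LYP-D3(BJ)/def2-SVP in the gas phase for the cyano member, 17.4 kcal/mol, is higher than that for the formyl member, 14.2 kcal/mol. On the size of the gap, the blind forecast of 1.5 kcal/mol for the gap by which the formyl member would lie below the other, both barriers taken in electronic energy above the separated molecules at ωB97M-V/def2-TZVP//B3LYP-D3(BJ)/def2-SVP in the gas phase, came out 1.7 kcal/mol too small, which counts as a hit. From the formyl group to the cyano group on C1, the barrier in electronic energy above the separated molecules at ωB97M-V/def2-TZVP//B3LYP-D3(BJ)/def2-SVP in the gas phase of the cyano member lies 3.2 kcal/mol above that of the formyl member.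

What do the two transition states look like? Bond orders are Wiberg bond orders in the IAO basis and charges are IAO charges, at B3LYP-D3(BJ)/def2-SVP. The bond to ask about is O5-C1, on the atom that carries the changed group, and then C3-C2 at the other alkene carbon. The two members are about the same in the share of its change in bond order that C3-C2 has made, the share of its change in bond order that O5-C1 has made, the charge on C3, the charge on O5, the charge on C2 and the charge on C1, all at the transition state. As for where the saddle point sits on the path, the transition state is early in both members.

Each step ends at its ring product, `CC1(C)C(C#N)=NO[C@H]1C#N` for the cyano member and `CC1(C)C(C#N)=NO[C@H]1C=O` for the formyl member. The reaction energy in electronic energy between the separate, relaxed molecules of the two sides at ωB97M-V/def2-TZVP//B3LYP-D3(BJ)/def2-SVP in the gas phase for the formyl member, -47.7 kcal/mol, is lower than that for the cyano member, -42.1 kcal/mol. A second pair of barriers closes the comparison: the barrier in electronic energy above the separated molecules at B3LYP-D3(BJ)/def2-SVP in the gas phase for the cyano member, 13.5 kcal/mol, is higher than that for the formyl member, 10.9 kcal/mol.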